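Seeing `C/[N+:8]([CH2-:3])=[CH:7]\C.CC(=O)OC[C:1]#[C:5]C>>CC(=O)OC[C:1]1=[C:5](C)[CH2:3][N:8](C)[C@@H:7]1C`, the forecaster reasoned that no carbonyl or aryl group sat on either end of the ylide, and it concluded that the dipole would be high-lying and nucleophilic. The step drawn here, read from left to right, is a 1,3-dipolar cycloaddition of an azomethine ylide to an alkyne. Partner A is `[CH2-:3]/[N+:8](C)=[CH:7]/C`, which bears C3, C7 and N8, and partner B is `C[C:5]#[C:1]COC(C)=O`, which bears C1 and C5.

In the drawing, C3 is a methylene end and C7 carries a methyl group, with N8 between them and a further methyl group on N8. The alkyne carries an acetoxymethyl group on C1 and a methyl group on C5. C7-C1 forms and C3-C5 forms, C7-N8 drops from a double to a single bond, and a ring of five atoms closes in the product, which keeps a double bond between C1 and C5.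

The forecaster expected C3 to be the carbanion-rich end of the dipole. The forecaster reasoned that this exposed, unsubstituted end should build its bond to C5 the faster, so that C3-C5 would be the shorter of the two bonds at the saddle point. C7 would have to pyramidalise while it met a carbon bearing the acetoxymethyl group, and the forecaster guessed a longer distance for C7-C1. The forecaster judged that the shorter bond would already be substantially developed, and it concluded that the transition state would be central.

The height of the saddle was a separate matter. The forecaster judged the alkyne unactivated, since the group on C1 should withdraw only weakly and the methyl group on C5 should donate slightly. It reasoned that the strong nucleophilicity of the ylide would carry the reaction, with the filled orbital of the dipole meeting the empty orbital of the alkyne. The forecaster assumed that bending the alkyne substituents in the plane would add to the barrier, and it inferred a figure for the climb above the complex from these points.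

The calculation takes up the same questions in turn. The level is PBE0-D3(BJ)/def2-TZVP//B3LYP-D3(BJ)/def2-SVP in the gas phase, the energies are given in electronic energy and a barrier is counted from the complex of the two partners, unless something else is named. The saddle point carries a single imaginary frequency of 213i cm-1, and the path runs in one stage.

The new bond at the methylene end comes first here, and the optimised structure has C3-C5 at 2.52 Å at the transition state. The forecast of 2.22 Å for C3-C5 is 0.30 Å shorter than the calculated value. At the carbon bearing the methyl group, the same structure has C7-C1 at 2.63 Å. The forecast of 2.50 Å for C7-C1 is 0.13 Å shorter than the calculated value and counts as a hit. For comparison, the closed ring has C7-C1 at 1.53 Å at the product end of the path and C3-C5 at 1.52 Å.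

Distances are one measure of the saddle point, and electron distribution between the atoms is another. By bond order is meant the Wiberg bond order in the IAO basis, by charge the IAO charge, at B3LYP-D3(BJ)/def2-SVP. The two new contacts show a bond order of 0.15 for C7-C1 at the transition state and a bond order of 0.18 for C3-C5. Within the two partners, the same geometry has a bond order of 1.37 for C7-N8, a bond order of 1.33 for C3-N8 and a bond order of 2.59 for C1-C5. C7-C1 stands at 16% of its change in bond order, and C3-C5 stands at 18% of its change in bond order. On average the two forming bonds stand at 17% of their change in bond order, and at the transition state, C3-C5 and C7-C1 are about equally far along. On the character of the saddle point, the blind forecast that the transition state would be central does not hold: this is an early transition state.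

The energies remain. The electronic distortion energy of partner A at B3LYP-D3(BJ)/def2-SVP in the gas phase, 3.2 kcal/mol, is smaller than that of partner B, 7.8 kcal/mol. Between the reshaped partners the calculation places an electronic interaction energy of -16.9 kcal/mol between the two distorted partners at the transition state at B3LYP-D3(BJ)/def2-SVP in the gas phase. The path as a whole carries a -80.6 kcal/mol reaction energy between the minima at the two ends of the path, in electronic energy at PBE0-D3(BJ)/def2-TZVP//B3LYP-D3(BJ)/def2-SVP in the gas phase. As for the height of the saddle, the barrier in electronic energy above the complex of the two partners in the gas phase, always with the saddle point and the minima on both sides as optimised at B3LYP-D3(BJ)/def2-SVP, comes to 3.8 kcal/mol at B3LYP-D3(BJ)/def2-SVP, 4.4 kcal/mol at M06-2X/6-311+G(d,p), 3.7 kcal/mol at M06-2X/6-31G(d), 5.6 kcal/mol at ωB97X-D/6-311+G(d,p) and 3.4 kcal/mol at PBE0-D3(BJ)/def2-TZVP. The blind forecast of 14.0 kcal/mol for the barrier in electronic energy above the complex of the two partners at PBE0-D3(BJ)/def2-TZVP//B3LYP-D3(BJ)/def2-SVP in the gas phase lies 10.6 kcal/mol over the calculated value.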